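In the reaction `C=C/[CH:7]=[C:4](C(=O)OCC)\[CH:9]=[CH:2]/[CH3:1]>>C=C[CH2:7]/[C:4](C(=O)OCC)=[CH:9]\[CH:2]=[CH2:1]`, an ester group sits on C4, a vinyl group sits on C7, and the methyl carbon C1 stands at the end of the chain, bonded to C2. The drawn structures move H1 from C1 to C7: the H1-C1 bond breaks and the H1-C7 bond forms. C1-C2 and C9-C4 each rise to a double bond, while C2-C9 and C4-C7 each drop to a single bond. The step drawn here, read from left to right, is a [1,5]-sigmatropic hydrogen shift.

The forecaster reasoned that a strong carbon-hydrogen bond would have to be partly broken while the new one would be only partly made. The forecaster argued that the ester group on C4 should stabilise the delocalised transition state by accepting electron density. The forecaster reasoned that the vinyl group on C7 would be cut off from the conjugated chain in the product. A terminal vinyl group in place of a methyl-substituted internal double bond should cost a little more. The forecaster concluded that the step should be moderately uphill. It reasoned that an uphill shift would lift the barrier and partly offset the help from the ester group.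

To put numbers on the step, energies are given in electronic energy at ωB97M-V/def2-TZVP//B3LYP-D3(BJ)/def2-SVP in the gas phase and a barrier is counted from the reactant at its lowest located minimum, unless something else is named. The calculation arrives at a barrier that comes to 41.3 kcal/mol in electronic energy above the reactant at its lowest located minimum at ωB97M-V/def2-TZVP//B3LYP-D3(BJ)/def2-SVP in the gas phase. On the height of the climb, the blind forecast of 38.0 kcal/mol for the barrier in electronic energy above the reactant at its lowest located minimum at ωB97M-V/def2-TZVP//B3LYP-D3(BJ)/def2-SVP in the gas phase came out 3.3 kcal/mol too low.

The path also offers a second starting point, the minimum at its reactant end. Counted from there, the climb is a barrier that comes to 36.6 kcal/mol in electronic energy above the minimum at the reactant end of the path at ωB97M-V/def2-TZVP//B3LYP-D3(BJ)/def2-SVP in the gas phase.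

The same geometries allow a comparison of methods. With the saddle point and the minima on both sides kept as optimised at B3LYP-D3(BJ)/def2-SVP, the barrier in electronic energy above the reactant at its lowest located minimum in the gas phase comes to 37.8 kcal/mol at B3LYP-D3(BJ)/def2-SVP, 40.9 kcal/mol at M06-2X/6-311+G(d,p), 41.4 kcal/mol at M06-2X/def2-TZVP and 41.3 kcal/mol at ωB97M-V/def2-TZVP. Set against the method of the geometries, going from B3LYP-D3(BJ)/def2-SVP to M06-2X/6-311+G(d,p)//B3LYP-D3(BJ)/def2-SVP, in electronic energy in the gas phase, raises the barrier, counted from the reactant at its lowest located minimum, by 3.1 kcal/mol. The second comparison runs the same way: going from B3LYP-D3(BJ)/def2-SVP to M06-2X/def2-TZVP//B3LYP-D3(BJ)/def2-SVP, in electronic energy in the gas phase, raises the barrier, counted from the reactant at its lowest located minimum, by 3.6 kcal/mol.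

What remains is where the step leads. The path closes with a reaction energy that comes to 0.4 kcal/mol in electronic energy between the minima at the two ends of the path at ωB97M-V/def2-TZVP//B3LYP-D3(BJ)/def2-SVP in the gas phase. The same path shows a reaction energy that comes to 2.4 kcal/mol in electronic energy between the minima at the two ends of the path at B3LYP-D3(BJ)/def2-SVP in the gas phase. The step as a whole carries a reaction energy that comes to 3.3 kcal/mol in electronic energy between the reactant and the product, each at its lowest located minimum at ωB97M-V/def2-TZVP//B3LYP-D3(BJ)/def2-SVP in the gas phase. The blind forecast of 7.0 kcal/mol for the reaction energy in electronic energy between the reactant and the product, each at its lowest located minimum at ωB97M-V/def2-TZVP//B3LYP-D3(BJ)/def2-SVP in the gas phase came out 3.7 kcal/mol too high.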